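`FC(F)(F)c1cc(C(F)(F)F)c[c:8](-[c:11]2no[c:6](=[O:10])[n:1]2-[c:5]2[c:2]([OH:7])ccc(Cl)[cH:9]2)c1`

A five-membered ring of two nitrogens, one oxygen and two carbons links the other rings of this molecule: a chlorophenol ring through N1-C5 and a phenyl ring with two trifluoromethyl groups through C11-C8. `FC(F)(F)c1cc(C(F)(F)F)c[c:8](-[c:11]2no[c:6](=[O:10])[n:1]2-[c:5]2[c:2]([OH:7])ccc(Cl)[cH:9]2)c1` The moving part is N1-C5. The step is the passage of two joined aromatic rings through a common plane. Of the four atoms beside the axis, C2 bears a hydroxy group, C9 bears a hydrogen, C11 bears an aryl ring and C6 bears a carbonyl oxygen. Energies and geometries are those of OrbMol v2 (a neural network potential). In the flat form C11 lines up with C9, and C6 with C2.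

The forecaster began with the flanks of the axis, setting the carbonyl and aryl sides of N1 against a small hydrogen position and a larger hydroxyl position on the phenol ring, with the remote chlorine acting mainly through electronics. The rings were pictured at the start as strongly twisted yet short of perpendicular, with hydroxyl H7 leaning toward carbonyl O10 in a hydrogen-bonded contact. The specified flat form was judged the more favourable pairing, for small H9 met the large aryl side and the hydroxyl met the carbonyl side. Even so, H9 was expected to press against C11 and the ipso carbon C8, forcing the attached aryl ring to turn almost perpendicular to the heterocycle and bend outward. O7 was thought to crowd C6 and O10, although the wide exterior angles of the five-membered ring splayed these groups apart and H7 pointing at O10 softened the contact. Regained conjugation was counted as a minor gain, the nitrogen lone pair being already tied up within the heterocycle. With angle splaying and out-of-plane bending relieving much of the strain, the forecaster settled on a moderate barrier, well below that of a fully hindered biaryl.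

The calculation follows the turn from one end of the path to the other. The twist of one ring against the other moves from about 50° through 0° at the top of the barrier to about 50°. The forecast of 64° for the twist at the start was about 14° too wide. The dihedral angle C11-N1-C5-C2 measures 180° at the top of the barrier. The geometry at C5 comes next. N1-C5 passes from 1.43 Å in the starting form to 1.46 Å at the top of the barrier and to 1.43 Å in the final form. The angle N1-C5-C9 is 119° in the starting form, 117° at the top of the barrier and 119° in the final form. Each passing pair then leaves its own contact. Where C11 passes C9, C8···H9 closes to 2.15 Å at the top of the barrier. Where C6 passes C2, O10···H7 closes to 1.56 Å at the top of the barrier. The neighbouring groups take part as well. A turn about C11-C8 comes with the motion. C2-O7 turns as well on the way.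

Energy completes the account. Gas-phase electronic energy is meant, counted from the starting form. The turn passes through a saddle point 12.0 kcal/mol above the start. The barrier belongs to a single starting conformer. The guess for the barrier, 14.0 kcal/mol, turned out 2.0 kcal/mol too high. The potential was trained to match ωB97M-V with def2-TZVPD. The end minus the start is 0.1 kcal/mol, too little to call one the lower. The passage with C11 facing C2 was not computed.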